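Start with the drawing. Here is the step: `CCC(=O)/[C:5](=[CH:1]/[N-:3][N+:8]#[C:6]C)[CH3:2]>>CCC(=O)[C:5](/[CH:1]=[N:3]\[N:8]=[CH:6]\C)=[CH2:2]`. I read the left side atom by atom. C5 carries three things: the ketone carbonyl with its ethyl group, the methyl carbon C2, and the double bond to C1. C1 bears one hydrogen and is joined to N3. N3 holds the negative charge and is joined to N8. N8 holds the positive charge and is tied to C6 by a triple bond. C6 carries a methyl group of its own. H2 is one of the three hydrogens on C2. Counting along the chain, C2, C5, C1, N3, N8 and C6 make six atoms. H2 goes from one end of that chain to the other.

Now the right side. The former H2 sits on C6, which also keeps its methyl group. C2 is a methylene end, doubly bonded to C5. The formal charges on N3 and N8 are gone. The ketone and its ethyl group stand as drawn on both sides. One bond forms, H2-C6. One breaks, H2-C2. C2-C5 rises to a double bond. C1-N3 rises to a double bond. C5-C1 drops to a single bond. N8-C6 is triple on the left and double on the right. I commit to that list and go on.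

As drawn, from left to right, this step is a [1,6] shift of hydrogen from a methyl group, cis to the dipole on the far carbon of the vinyl group, to the nitrile carbon of an N-vinyl nitrile imine, giving an azine. This shift is one of two rival steps of this nitrile imine, and this calculation does not show it to beat the other, ring closure to a 4H-pyrazole.

Now I fix my terms. The setting, unless another is named: electronic energy, B3LYP-D3(BJ)/def2-SVP, the gas phase, with a barrier measured from the minimum at the reactant end of the path. The bond orders are of Wiberg's kind, in the IAO basis and the charges are IAO charges.

The path comes next. The path runs in one stage. I follow it from the reactant end. I look at H2 and its two partners, C2 and C6. The point at 1% of the stretch of the path in which the bonds change has an electronic energy at B3LYP-D3(BJ)/def2-SVP in the gas phase of 10.7 kcal/mol above the minimum at the reactant end of the path, with 2.00 Å for H2-C6 (bond order 0.04), 1.11 Å for H2-C2 (0.91).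

How high is the climb? This step has a 23.2 kcal/mol barrier in electronic energy above the minimum at the reactant end of the path at B3LYP-D3(BJ)/def2-SVP in the gas phase. Beside it stands a 25.3 kcal/mol barrier in electronic energy above the minimum at the reactant end of the path at ωB97M-V/def2-TZVP//B3LYP-D3(BJ)/def2-SVP in the gas phase.

Where does the transition state lie? The transition state comes at 51% of the stretch of the path in which the bonds change.

How far have H2-C2 and H2-C6 changed in bond order at the transition state? The two forming and breaking bonds have made 49% of their change in bond order at the transition state, on average: by that measure (under 40% early, over 60% late) it is central; where it lies on the way, in per cent of the stretch, is another measure.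

Next I look at H2-C6 and H2-C2 again. The point at 77% of the stretch of the path in which the bonds change has an electronic energy at B3LYP-D3(BJ)/def2-SVP in the gas phase of 14.3 kcal/mol above the minimum at the reactant end of the path, with 1.12 Å for H2-C6 (bond order 0.81), 1.78 Å for H2-C2 (0.10).

The path goes on beyond the point at 77% of that stretch: the energy there is still 28.4 kcal/mol above the minimum at the product end of the path. I end on a reaction energy of -14.1 kcal/mol in electronic energy between the minima at the two ends of the path at B3LYP-D3(BJ)/def2-SVP in the gas phase.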